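`COC(=O)C[N+:4](=[CH2:8])[O-:6].C[C:9]#[CH:7]>>COC(=O)C[N:4]1[CH2:8][CH:7]=[C:9](C)[O:6]1`

`CC[N+:4](=[CH2:8])[O-:6].C[C:9]#[CH:7]>>CC[N:4]1[CH2:8][CH:7]=[C:9](C)[O:6]1`

As drawn, from left to right, either reaction is a 1,3-dipolar cycloaddition of a nitrone to an alkyne.

One group separates the two nitrones: the substituent on N4. The (methoxycarbonyl)methyl member carries there a methylene bound to the carbonyl carbon of a methyl ester; the ethyl member carries a methylene bound to a methyl. The rest of the nitrone is the same in both: N4 has a formal plus charge, a double bond to the methylene carbon C8 and a single bond to O6, which has a formal minus charge. The partner is the same too: propyne, with its hydrogen on C7 and its methyl on C9. Two new bonds form in each reaction: C8-C7 joins the methylene end of the nitrone to the terminal alkyne carbon, and O6-C9 joins the oxygen to the carbon that bears the methyl. No bond breaks as drawn. C8-N4 drops to a single bond, and the triple bond C7-C9 ends up as the ring double bond. The varied group sits directly on N4, an atom that forms neither new bond, and N4 is next to C8 and O6, which do. Each product is a neutral five-membered ring of N4, C8, C7, C9 and O6, with the methyl on C9 and the varied group on N4.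

No lower barrier is named where the two lie within 1.0 kcal/mol; both kinds of energy rest on the geometries computed at B3LYP-D3(BJ)/def2-SVP, and the harmonic frequencies are computed there too; the two barriers have one kind of zero: the separated molecules; the level B3LYP-D3(BJ)/def2-SVP and the gas phase hold for every barrier here; zero-point-corrected means that the zero-point energy of the harmonic vibrations is added to the electronic energy.

The (methoxycarbonyl)methyl member's barrier stands at 5.5 kcal/mol and the ethyl member's at 8.8 kcal/mol in electronic energy; the (methoxycarbonyl)methyl member's is the lower by 3.3 kcal/mol.

The (methoxycarbonyl)methyl member comes to a barrier of 7.0 kcal/mol in the zero-point-corrected energy, the ethyl member to one of 10.1 kcal/mol; between the two lies a gap of 3.1 kcal/mol, the (methoxycarbonyl)methyl member being the lower.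

The (methoxycarbonyl)methyl member's barrier moves by +1.5 kcal/mol from electronic energy to the zero-point-corrected energy, the ethyl member's by +1.3 kcal/mol; the ethyl member's barrier less the (methoxycarbonyl)methyl member's makes a gap of +3.3 kcal/mol before the change and of +3.1 kcal/mol after, a move of 0.2 kcal/mol.

Taking the counted pairs of the class together, 266 pairs of 274 reactions, a gap moves by 0.1 kcal/mol in the median where a barrier moves by 1.2 kcal/mol (sizes alone), and by 0.3 kcal/mol or less in eight pairs of ten; the order that is called in electronic energy, in 183 pairs, stands in the zero-point-corrected energy in 178, is turned round in none and is too close to call in 5; the count holds this pair too.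

Where a further pair of the class comes in, carry the gap over from electronic energy to the zero-point-corrected energy unchanged and allow 0.3 kcal/mol, which covers eight cases of ten; against a gap's 0.1 kcal/mol, a barrier's own median move is 1.2 kcal/mol: twice as much or more; these numbers leave aside how near the harmonic treatment comes to the truth.

With 0.2 kcal/mol, the move of this pair's gap lies within the 0.3 kcal/mol that eight of ten keep; the order of the two holds, with the (methoxycarbonyl)methyl member the lower in electronic energy as in the zero-point-corrected energy.

How often such an estimate holds was counted on some computed cases of the class; for further cases it may hold less often.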